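Both paths start from the same two molecules, `COC(=O)c1ccc([C:8]#[CH:4])cc1` and `C[S:2][OH:6]`. The first carries a benzene ring with a methyl ester group on one side and a carbon-carbon triple bond on the opposite side. That triple bond joins C8, attached to the ring, to C4, which carries a hydrogen of its own. In the second molecule S2 carries a methyl group and is joined to O6, which carries H6. Three events are common to both paths: sulfur bonds to one carbon of the triple bond, H6 goes over to the other carbon, and O6-H6 breaks. O6 stays on sulfur throughout, and each path is one reaction step.

The fork lies in which carbon receives which atom, and each path takes its name from the carbon that receives sulfur. Sending sulfur to the carbon that bears a hydrogen gives `COC(=O)c1ccc([C:8]#[CH:4])cc1.C[S:2][OH:6]>>COC(=O)c1ccc(/[CH:8]=[CH:4]/[S@:2](C)=[O:6])cc1`. Here C4-S2 forms, C8-H6 forms and O6-H6 breaks, and the product is `COC(=O)c1ccc(/C=C/[S@](C)=O)cc1`, with one hydrogen on each alkene carbon. Sending sulfur to the carbon that bears the ring gives `COC(=O)c1ccc([C:8]#[CH:4])cc1.C[S:2][OH:6]>>COC(=O)c1ccc([C:8](=[CH2:4])[S@@:2](C)=[O:6])cc1`. Here C8-S2 forms, C4-H6 forms and O6-H6 breaks, and the product is `[CH2:4]=[C:8](c1ccc(C(=O)OC)cc1)[S@@:2](C)=[O:6]`, with C4 now carrying two hydrogens. How far apart are the reacting atoms at each transition state? How high is each barrier? And where do the two transition states differ?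

Start with the distances. On the path that sends sulfur to C4, the optimised saddle point has 1.49 Å for C8-H6 and 2.32 Å for C4-S2 and 1.14 Å for O6-H6 at the transition state of the sulfur at less substituted carbon path. On the path that sends sulfur to C8, the optimised saddle point has 1.45 Å for C4-H6 and 2.40 Å for C8-S2 and 1.16 Å for O6-H6 at the transition state of the sulfur at more substituted carbon path.

How high do these two structures stand? Here energies are given in electronic energy at ωB97M-V/def2-TZVP//B3LYP-D3(BJ)/def2-SVP in the gas phase and a barrier is counted from the separated molecules, unless something else is named. For the two transition states, going from the sulfur at more substituted carbon path to the sulfur at less substituted carbon path raises the barrier in electronic energy above the separated molecules at ωB97M-V/def2-TZVP//B3LYP-D3(BJ)/def2-SVP in the gas phase by 2.4 kcal/mol, from 12.4 kcal/mol to 14.8 kcal/mol. In the calculation, the sulfur at more substituted carbon path is favoured over the sulfur at less substituted carbon path, of the paths computed.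

What of the two products? The reaction energy in electronic energy between the separate, relaxed molecules of the two sides at ωB97M-V/def2-TZVP//B3LYP-D3(BJ)/def2-SVP in the gas phase on the sulfur at more substituted carbon path, -31.5 kcal/mol, and that on the sulfur at less substituted carbon path, -31.3 kcal/mol, are about the same.

Then what sets the two transition states apart? Take the hydrogen transfer, and ask whether H6 has gone further in leaving O6 than in arriving at carbon. Progress along a bond is read from its order, and the bond orders are of Wiberg's kind, in the IAO basis, at B3LYP-D3(BJ)/def2-SVP. At the transition state of the sulfur at less substituted carbon path, O6-H6 and C8-H6 are about equally far along, and O6-H6 and C4-H6 are about equally far along at the transition state of the sulfur at more substituted carbon path.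

How evenly do the three bond changes run at each saddle point? The synchronicity at the transition state of the sulfur at more substituted carbon path, 0.96, is larger than that at the transition state of the sulfur at less substituted carbon path, 0.88.

Where do the saddle points stand on the way from the reactants to the products? The transition state is early in both paths. Beyond that, the two paths are about the same in the O6-H6 distance and the mean share of their change in bond order that the three forming and breaking bonds have made, all at the transition state.

The calculation also has the two barriers at the level of the geometries: the barrier in electronic energy above the separated molecules at B3LYP-D3(BJ)/def2-SVP in the gas phase on the sulfur at more substituted carbon path, 6.1 kcal/mol, is lower than that on the sulfur at less substituted carbon path, 9.3 kcal/mol.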